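`COCO[C:8](=[O:5])[N:1](C)[Si:9](C)(C)C>>COCO/[C:8]([O:5][Si:9](C)(C)C)=[N:1]\C`

`C[N:1]([C:8](OC1CC1)=[O:5])[Si:9](C)(C)C>>C/[N:1]=[C:8](\OC1CC1)[O:5][Si:9](C)(C)C`

One class holds both reactions shown: taken from left to right as drawn, either one is a 1,3-shift of a silyl group from nitrogen to oxygen.

The single change between the two structures is the group on the second oxygen of C8, the one that is not O5: a methoxymethyl group in the methoxymethyl member, a cyclopropyl ring in the cyclopropyl member. In the methoxymethyl group, a methylene carbon binds that oxygen and a methoxy oxygen; in the cyclopropyl group, one carbon of a three-membered ring binds it. On the left-hand side of both reactions stands a carbamate in which C8 carries O5 as a carbonyl oxygen and is singly bonded to N1, while N1 carries a methyl group and a trimethylsilyl group through Si9. On the right-hand side stands an isomer of that carbamate, with the trimethylsilyl group on O5 and N1 as an imine nitrogen. Si9-O5 forms and Si9-N1 breaks. N1-C8 rises to a double bond, and C8-O5 drops to a single bond. On both sides that oxygen stands between the varied group and C8: the group sits further off from the atoms whose bonds change, neither on one nor next to one.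

The four reaction energies are electronic energies, computed at B3LYP-D3(BJ)/def2-SVP; the structures of reactants and products were optimised once, in the gas phase, and both media use them; two reaction energies within 1.0 kcal/mol of each other are too close to call; otherwise the more negative one is named as the lower; for both members the reaction energy is taken between the reactant and the product, each at its lowest located minimum, right-hand side less left-hand side. In the gas phase the reaction energy of the methoxymethyl member is 10.6 kcal/mol and that of the cyclopropyl member 11.1 kcal/mol, 0.5 kcal/mol from each other: no lower member is named. For the reaction energy in a conductor-like polarizable continuum model of acetonitrile the calculation returns 11.1 kcal/mol for the methoxymethyl member and 12.6 kcal/mol for the cyclopropyl member: a difference of 1.5 kcal/mol, and the methoxymethyl member lies lower. Run the cyclopropyl member's reaction forwards and the methoxymethyl member's backwards, on paper: the energy of that exchange is the cyclopropyl member's reaction energy less the methoxymethyl member's. The methoxymethyl member's reaction energy shifts by +0.5 kcal/mol between the gas phase and the conductor-like model of acetonitrile; the cyclopropyl member's shifts by +1.5 kcal/mol; the difference reads +0.5 kcal/mol in the gas phase and +1.5 kcal/mol in the conductor-like model of acetonitrile and so changes by 1.0 kcal/mol. Within the class (216 counted pairs from 160 reactions), the median sizes are 2.0 kcal/mol for the shift of a reaction energy and 0.4 kcal/mol for the change of a difference; in eight pairs out of ten the change stays at 0.6 kcal/mol or less; for the 95 pairs that can be ranked in the gas phase, the ranking in the conductor-like model of acetonitrile is the same in 68, reversed in none and too close to call in 27; this pair is one of the pairs counted for the class. For one more pair from the class, the difference in the gas phase is kept as the estimate in the conductor-like model of acetonitrile, with 0.6 kcal/mol either way covering eight cases out of ten; the ranking is kept in 68 of 95 ranked pairs; a difference changes by 0.4 kcal/mol in the median, a reaction energy on its own shifts by 2.0 kcal/mol: at least twice as much; what is measured is the change of medium, not the error of the continuum model. In this pair the difference changes by 1.0 kcal/mol, outside the rule's 0.6 kcal/mol; no ranking can be given in the gas phase; in the conductor-like model of acetonitrile the methoxymethyl member is the lower.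

How often such an estimate holds was counted on some computed cases of the class; for further cases it may hold less often.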